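Bonds to make and break, by label, in `C[C@H:6]([OH:8])[C@H:9](C)[OH:2]>>C[C@@H:6]([OH:2])[C@@H:9](C)[OH:8]`: C9-O8 and C6-O2 form, while C9-O2 and C6-O8 break. The class of this step gathers steps that start from one molecule, drawn from two public data sets and recomputed alike, in each of which, as here, two carbon-oxygen bonds form and two carbon-oxygen bonds break. For the class it counts which bonds change and which of them share an atom, nothing else in the molecule; no member has more than 9 non-hydrogen atoms. My notes on the drawing: the reactant is a diol on a four-carbon chain. C6 and C9 are the two middle carbons, bonded to each other, and each carries a methyl group, a hydrogen and a hydroxyl group. O8 is the hydroxyl oxygen on C6 and O2 is the hydroxyl oxygen on C9, each with its own hydrogen. The molecule is neutral, with no ring and no multiple bond. Both middle carbons are stereocentres, each drawn with a defined sense. The two hydroxyl groups trade places between these carbons. At the saddle point, C6, O8, C9 and O2 form a ring of four atoms. In the product, `C[C@@H:6]([OH:2])[C@@H:9](C)[OH:8]`, C6 bears O2 and C9 bears O8. Its two stereocentres are both drawn in the opposite sense to those of `C[C@H](O)[C@H](C)O`, and the product is the mirror image of the reactant. Counted from the minimum at the reactant end of the path: electronic energies, gas phase, geometries from B3LYP-D3(BJ)/def2-SVP throughout. This step's barrier reads 92.6 kcal/mol at M06-2X/def2-TZVP and 86.1 kcal/mol at ωB97M-V/def2-TZVP, a move by -6.5 kcal/mol. Among the 127 steps of its class computed alike the median move is -5.4 kcal/mol; between -6.3 kcal/mol and -3.8 kcal/mol lie eight of ten: this step lies under the lower end of that span. For a next step of this class computed alike, add the class's median to its barrier at M06-2X/def2-TZVP and allow 1.6 kcal/mol either way for the barrier at ωB97M-V/def2-TZVP: of the steps counted, eight of ten or more bear that out. This step's own barriers, 92.6 kcal/mol at M06-2X/def2-TZVP and 86.1 kcal/mol at ωB97M-V/def2-TZVP, differ by 6.5 kcal/mol; adding the median gives 87.2 kcal/mol and leaves 1.1 kcal/mol: within the allowance; the allowance is the longer of the span's two sides from the median, so a step beyond the end nearer the median can still lie within the allowance. This step belongs to the 127 steps counted.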